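We begin at the reactant end of the path, with the ring as it stands on the left of the board: `CC(C)C[C:9]1=[CH:5][C:3](=O)[CH2:6]1>>CC(C)C[C:9]([CH:5]=[C:3]=O)=[CH2:6]`. Let us walk round that ring slowly. It has four atoms: C3, C5, C9 and C6. C3 is the carbonyl carbon, with its oxygen outside the ring. C5 carries one hydrogen and is doubly bonded to C9. C9 carries the isobutyl side chain, which is drawn alike on both sides. C6 is a methylene carbon with two hydrogens, and its two single bonds join it to C9 and C3. The left side has two double bonds: C5-C9, and the one from C3 to the oxygen.

Now we look across the arrow. The right side has no ring, and its carbons run in a chain from C6 through C9 and C5 to C3. Reading the two sides against each other, we find that C3-C6 breaks. C5-C9 drops to a single bond. C3-C5 rises to a double bond, which leaves C3 with two double bonds, one to C5 and one to the oxygen. C9-C6 rises to a double bond, and C6 becomes a methylene end. The hydrogens stay where they are: C5 keeps its one, C6 keeps its two.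

The step drawn here, read from left to right, is an electrocyclic ring opening of a cyclobutenone to a vinylketene.

Two conventions go on the board for what we read along the way. Barriers are counted from the minimum at the reactant end of the path; unless something else is named they are given in electronic energy, in the gas phase, at B3LYP-D3(BJ)/def2-SVP. By bond order is meant the Wiberg bond order in the IAO basis.

Our eyes go to C3-C6: 6% of the way along the stretch of the path in which the bonds change the electronic energy at B3LYP-D3(BJ)/def2-SVP in the gas phase lies 8.7 kcal/mol above the minimum at the reactant end of the path; C3-C6 measures 1.69 Å (bond order 0.85).

Where does the transition state lie? The transition state comes at 53% of the stretch of the path in which the bonds change.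

How high does the energy stand there? We read a barrier of 24.4 kcal/mol in electronic energy above the minimum at the reactant end of the path at B3LYP-D3(BJ)/def2-SVP in the gas phase. Beside it stands a barrier of 26.8 kcal/mol in electronic energy above the minimum at the reactant end of the path at ωB97M-V/def2-TZVP//B3LYP-D3(BJ)/def2-SVP in the gas phase.

Is this transition state early, central or late? Early or late is judged here by the bond order: the breaking bond has come 54% of its way at the transition state (early under 40%, late over 60%), which makes it central; the place on the way, in per cent of the stretch, is a second measure. Along the path the bonds change in one stage.

Now C3-C6 again, at that place on the path: 53% of the way along the stretch of the path in which the bonds change the electronic energy at B3LYP-D3(BJ)/def2-SVP in the gas phase lies 24.4 kcal/mol above the minimum at the reactant end of the path; C3-C6 measures 2.08 Å (bond order 0.45).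

At 53% of that stretch the path is not yet at its end: the energy there lies 26.5 kcal/mol above the minimum at the product end of the path. For the step the calculation has a reaction energy of -2.1 kcal/mol in electronic energy between the minima at the two ends of the path at B3LYP-D3(BJ)/def2-SVP in the gas phase.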